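The bonds to be made and broken are named by the labels of the reaction as drawn, `C[n:5]1[n:1][c:8](-c2ccc(Cl)cc2)[o:3][c:4]1=O>>C[N-:5][N+:1]#[C:8]c1ccc(Cl)cc1.O=[C:4]=[O:3]`. As drawn, from left to right, this step is a loss of carbon dioxide from a 1,3,4-oxadiazol-2(3H)-one to a nitrile imine.

The reactant, `C[n:5]1[n:1][c:8](-c2ccc(Cl)cc2)[o:3][c:4]1=O`, contains a five-membered ring of two nitrogens, two carbons and one oxygen. Around that ring the atoms run N5, N1, C8, O3, C4 and back to N5. N5 bears the methyl group, C8 bears the para-chlorophenyl group, and C4 bears the carbonyl oxygen outside the ring, so C4 is bonded to three heteroatoms: N5, O3 and that oxygen. N1 bears no substituent and no hydrogen, and O3 links C8 to C4.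

C8-O3 breaks and N5-C4 breaks, which opens the ring at two places and divides it into two fragments: one holding N5, N1 and C8, the other holding C4 and O3. No bond forms between atoms that are unbonded in the reactant. In the fragment holding C4 and O3, C4-O3 rises to a double bond, and C4 now carries two double bonds to oxygen, giving `O=C=O`. In the other fragment C8-N1 rises to a triple bond, giving `C[N-:5][N+:1]#[C:8]c1ccc(Cl)cc1`: N1 now bears a formal positive charge, N5 bears a formal negative charge and keeps its methyl group, and C8 bears the aryl group and the triple bond. The chlorine and the aryl ring stand outside the listed changes, and no hydrogen changes its atom.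

Electronic energies in the gas phase, barriers from the reactant at its lowest located minimum; both levels on geometries from B3LYP-D3(BJ)/def2-SVP. 55.0 kcal/mol at B3LYP/def2-SVP, 55.0 kcal/mol at B3LYP-D3(BJ)/def2-SVP: this step's barrier moves by 0.0 kcal/mol between the two. Among the 82 steps of its class computed alike the median move is +0.1 kcal/mol; between -0.2 kcal/mol and +0.2 kcal/mol lie eight of ten: this step lies inside that span. Between B3LYP/def2-SVP and B3LYP-D3(BJ)/def2-SVP the class's median move is small, +0.1 kcal/mol: on a next step of this class computed alike it is the allowance that counts: 0.3 kcal/mol around the barrier at B3LYP/def2-SVP with the median added, as in eight of ten or more of these steps. For this step the sum is 55.1 kcal/mol and the barrier at B3LYP-D3(BJ)/def2-SVP 55.0 kcal/mol: 0.1 kcal/mol apart, within the allowance; with nothing added the two barriers lie 0.0 kcal/mol apart; this step is one of the 82 steps counted.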